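`[CH:4]#[CH:3].C[B:9](Cl)[Cl:7]`

Two bonds to make, C4-B9 and C3-Cl7, and one to break, B9-Cl7, all in `[CH:4]#[CH:3].C[B:9](Cl)[Cl:7]>>C[B:9](Cl)/[CH:4]=[CH:3]\[Cl:7]`. As drawn, from left to right, this step is a haloboration of an alkyne, boron and the halogen adding to one side over four centres.

Reading the left side: the alkyne `[CH:4]#[CH:3]` has nothing on it but its two hydrogens, and C4 and C3 are joined by a triple bond. The boron partner `C[B:9](Cl)[Cl:7]` carries a methyl group and two chlorines on B9. Only one of those chlorines travels, the one labelled Cl7; the methyl group and the other chlorine stay on B9. On the right, in `C[B:9](Cl)/[CH:4]=[CH:3]\[Cl:7]`, B9 hangs on C4, Cl7 hangs on C3, and the carbon-carbon link is drawn double, where the alkyne has it triple. So one molecule comes out of two, and boron still has three neighbours: the methyl carbon, the remaining chlorine and C4.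

Note for rereading: the saddle point and the minima on both sides were optimised at B3LYP-D3(BJ)/def2-SVP, and every other level in these notes is a single point on those geometries. A barrier here always goes with a named level.

What I want to pin down: how high is the saddle point above the two separated molecules, how much energy separates the two sides, and by how much do those two numbers differ from one level to the next?

Energies are given in electronic energy at B3LYP-D3(BJ)/def2-SVP in the gas phase, unless something else is named, and a barrier is counted from the separated molecules. Baseline numbers, then. The calculation gives a barrier of 16.7 kcal/mol in electronic energy above the separated molecules at B3LYP-D3(BJ)/def2-SVP in the gas phase. For the overall change it finds a reaction energy of -22.0 kcal/mol in electronic energy between the separate, relaxed molecules of the two sides at B3LYP-D3(BJ)/def2-SVP in the gas phase.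

Next, with the basis set swapped, those geometries carry a barrier of 14.8 kcal/mol in electronic energy above the separated molecules at B3LYP-D3(BJ)/6-31G(d)//B3LYP-D3(BJ)/def2-SVP in the gas phase. Set against B3LYP-D3(BJ)/def2-SVP, B3LYP-D3(BJ)/6-31G(d)//B3LYP-D3(BJ)/def2-SVP lowers the barrier, counted from the separated molecules, by 1.9 kcal/mol, both in electronic energy in the gas phase. For the two ends of the step, the same geometries carry a reaction energy of -24.6 kcal/mol in electronic energy between the separate, relaxed molecules of the two sides at B3LYP-D3(BJ)/6-31G(d)//B3LYP-D3(BJ)/def2-SVP in the gas phase.

Same basis set, next functional: on those geometries the result is a barrier of 20.2 kcal/mol in electronic energy above the separated molecules at B3LYP/6-31G(d)//B3LYP-D3(BJ)/def2-SVP in the gas phase. Set against B3LYP-D3(BJ)/def2-SVP, B3LYP/6-31G(d)//B3LYP-D3(BJ)/def2-SVP raises the barrier, counted from the separated molecules, by 3.5 kcal/mol, both in electronic energy in the gas phase. The two ends of the step stand at a reaction energy of -20.6 kcal/mol in electronic energy between the separate, relaxed molecules of the two sides at B3LYP/6-31G(d)//B3LYP-D3(BJ)/def2-SVP in the gas phase.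

Another functional with another basis set comes last: on the same geometries, the calculation arrives at a barrier of 20.9 kcal/mol in electronic energy above the separated molecules at M06-2X/6-311+G(d,p)//B3LYP-D3(BJ)/def2-SVP in the gas phase. Set against B3LYP-D3(BJ)/def2-SVP, M06-2X/6-311+G(d,p)//B3LYP-D3(BJ)/def2-SVP raises the barrier, counted from the separated molecules, by 4.2 kcal/mol, both in electronic energy in the gas phase. The two ends of the step come out with a reaction energy of -16.7 kcal/mol in electronic energy between the separate, relaxed molecules of the two sides at M06-2X/6-311+G(d,p)//B3LYP-D3(BJ)/def2-SVP in the gas phase.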